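Question: for the hydrogen shift that turns `N[c:1]1[cH:9][nH:6]c(O)n1` into `N[C@@H]1[C-]=[NH+]C(O)=N1`, how high is the barrier at each of the levels applied to it, and by how much does each differ from the level of the geometry?

Answer. One bond has to be made and one has to be broken: C1-H9 forms and C9-H9 breaks. With labels the step is written `N[c:1]1nc(O)[nH:6][cH:9]1>>N[C@H:1]1N=C(O)[NH+:6]=[C-:9]1`. In the reactant, H9 stands on the ring carbon C9, which is bonded to C1 on one side and to N6 on the other. C1 carries the amino group, and N6 carries a hydrogen of its own. H9 passes from C9 to its neighbour C1. In the product as drawn, C1 has four single bonds, C9 bears a formal negative charge, and N6 bears a formal positive charge. C1-C9 drops to a single bond, and C9-N6 rises to a double bond. At the saddle point C1, C9 and H9 make up a ring of three reacting atoms, while C9-N6 lies outside that ring.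

The saddle point and the minima on both sides of it were optimised at B3LYP-D3(BJ)/def2-SVP in the gas phase; every other level is a single point on those geometries. The open questions are these. How high is the barrier at the geometry's own level? What does each of the other levels give for it, and what for the reaction energy? What does the dispersion term do?

The convention comes ahead of any energy: barriers are counted from the minimum at the reactant end of the path; unless something else is named they are given in electronic energy, in the gas phase, at B3LYP-D3(BJ)/def2-SVP. For the climb from the reactant to the saddle point, on the geometries optimised at B3LYP-D3(BJ)/def2-SVP, the saddle point's and those of the minima on both sides, the barrier in electronic energy above the minimum at the reactant end of the path in the gas phase comes to 61.9 kcal/mol at B3LYP-D3(BJ)/def2-SVP, 62.1 kcal/mol at B3LYP/def2-SVP, 60.0 kcal/mol at M06-2X/def2-TZVP and 57.5 kcal/mol at ωB97M-V/def2-TZVP.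

The energy of the product against the reactant is the next quantity. The geometry's own level yields a reaction energy in electronic energy between the minima at the two ends of the path at B3LYP-D3(BJ)/def2-SVP in the gas phase that comes to 54.4 kcal/mol. With the dispersion term left out there is a reaction energy in electronic energy between the minima at the two ends of the path at B3LYP/def2-SVP//B3LYP-D3(BJ)/def2-SVP in the gas phase that comes to 54.7 kcal/mol. The third level in the series has a reaction energy in electronic energy between the minima at the two ends of the path at M06-2X/def2-TZVP//B3LYP-D3(BJ)/def2-SVP in the gas phase that comes to 51.8 kcal/mol. The fourth has a reaction energy in electronic energy between the minima at the two ends of the path at ωB97M-V/def2-TZVP//B3LYP-D3(BJ)/def2-SVP in the gas phase that comes to 48.9 kcal/mol.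

Now the shifts of the barrier, in the same order of levels. As for dispersion, at B3LYP-D3(BJ)/def2-SVP, in electronic energy, the D3(BJ) dispersion term moves the barrier, counted from the minimum at the reactant end of the path, by 0.2 kcal/mol, which counts as about the same. Next, in electronic energy in the gas phase, the change from B3LYP-D3(BJ)/def2-SVP to M06-2X/def2-TZVP//B3LYP-D3(BJ)/def2-SVP lowers the barrier, counted from the minimum at the reactant end of the path, by 1.9 kcal/mol. Finally, in electronic energy in the gas phase, the change from B3LYP-D3(BJ)/def2-SVP to ωB97M-V/def2-TZVP//B3LYP-D3(BJ)/def2-SVP lowers the barrier, counted from the minimum at the reactant end of the path, by 4.4 kcal/mol.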